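`[RhH2+:8]<-1<-2(<-[OH:4]C)(<-[CH2:7]=[CH:2]2[C@@H]([O:3]C/C=C/c2ccc(cc2)O)c2ccc(cc2)O)<-[P:5](CC[P:1]1(C(C)C)C(C)C)(C(C)C)C(C)C>>[RhH+:8]<-1([C@@H:2]([C@@H]([O:3]C/C=C/c2ccc(cc2)O)c2ccc(cc2)O)[CH3:7])(<-[P:1](C(C)C)(CC[P:5]1(C(C)C)C(C)C)C(C)C)<-[OH:4]C`

From the far end of the drawing, a phenol ring carries a propenyl chain, whose methylene carbon is bonded to the ether oxygen O3. O3 is bonded to a carbon bearing a second phenol ring, and that carbon is bonded to C2, the inner alkene carbon. Its partner C7 is a terminal methylene, and both carbons sit side-on on Rh8, which also holds H8 and a further hydride. The ligands of Rh8 at the start include bis(diisopropylphosphino)ethane and methanol. The origin of coordinates and energies is a neural network potential, OrbMol v2. At the start the alkene is already lined up with the bond from Rh8 to H8. The complex bears a single positive charge, and no counterion was included. The drawing shows an insertion of an alkene into one rhodium-hydrogen bond of a cationic dihydride. One arrangement of the ligands was computed.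

Working from the structures, the kind of step and a remark on the starting form, with no number in view, the forecaster reasoned that H8 would pass to the terminal carbon C7 while C2 stayed on the metal as a secondary alkyl. An electrophilic cationic centre with its alkene already aligned seemed to need little reorganisation, and the remaining hydride was taken to keep the metal electron-rich enough to push H8 across. The forecaster judged that the isopropyl groups welcomed the loss of crowding as the side-on alkene became a single metal-carbon link, though the branched substituent at C2 added local congestion. Methanol was thought to stay on the metal, perhaps reaching through H4 toward O3, and to stabilise both ends about equally. The unsaturated alkyl hydride product was pictured easing its vacant site through an agostic contact from the new methyl group or through O3. Trading a metal-hydrogen bond and an alkene pi bond for a carbon-hydrogen bond and a metal-alkyl bond looked moderately downhill, and H8 was placed at the transition state still mostly on the metal.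

The calculation's energies come first. OrbMol v2 approximates ωB97M-V/def2-TZVPD, and a small network trained at that level on similar steps corrected its electronic energies. Zero-point energy is not part of the electronic energies, while a hydrogen moves in this step. Gas-phase electronic energy is meant, counted from the starting minimum. The path crosses a saddle point 4.3 kcal/mol above the start. The path was traced from one initial conformer. For the barrier the guess stood at 8.0 kcal/mol, 3.7 kcal/mol too high. The end lies 1.6 kcal/mol below the start. The guess of -6.0 kcal/mol for the end minus the start was 4.4 kcal/mol too low.

The geometry follows the same points. C7-H8 forms, and Rh8-H8 and Rh8-C7 pass into an agostic contact. Rh8-H8 is 1.57 Å in the first minimum, 1.62 Å at the transition state and 1.86 Å in the second minimum. The guess of 1.72 Å for Rh8-H8 in the transition state came out 0.10 Å too long. In the second minimum C7-H8 is 1.18 Å. The saddle-point length of C7-H8 is left out, as the method fixes it less well. Rh8-C7 goes from 2.25 Å in the first minimum to 2.23 Å in the transition structure and to 2.34 Å in the second minimum. Though it is not drawn, at the end H8 and C7 are still held by Rh8, an agostic contact. At the saddle point C2-C7 measures 1.42 Å; it is 1.38 Å in the first minimum and 1.50 Å in the second minimum. Rh8-C2 is 2.16 Å in the transition structure and 2.08 Å in the second minimum. Rh8-P1 is 2.39 Å in the first minimum, 2.34 Å at the saddle and 2.24 Å in the second minimum. At the saddle point Rh8-P5 reads 2.33 Å; it is 2.29 Å in the first minimum and 2.38 Å in the second minimum. H4···O3 goes from 1.7 Å in the first minimum to 1.7 Å at the transition state and to 1.6 Å in the second minimum. The remaining steps of the cycle were left out.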